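Notes for myself on this one. At the reactant end of the path every bond stands as drawn on the left of `C[C:3](C)=[N+:6]=[N-:8].COC(OC)[C:5]#[CH:1]>>COC(OC)[C:5]1=[CH:1][C:3](C)(C)[N:6]=[N:8]1`.

The step drawn here, read from left to right, is a 1,3-dipolar cycloaddition of a diazo compound to an alkyne.

Left side, the diazo molecule: C3 carries two methyl groups and a double bond to N6, N6 carries the formal plus charge and a double bond to N8, and N8 carries the formal minus charge. Left side, the alkyne: C1 is the terminal carbon with its hydrogen, and C5 is triply bonded to it and carries a carbon with two methoxy groups.

Reading across to the right side, two bonds form, C3-C1 and N8-C5. C3-N6 drops to a single bond. C1-C5 is triple on the left and double on the right. N6-N8 is drawn double on both sides. The new ring in `COC(OC)[C:5]1=[CH:1][C:3](C)(C)[N:6]=[N:8]1` has five members. On that side C3 has four single bonds, to its two methyl groups, N6 and C1, and C5 is bonded to N8, C1 and the carbon with the two methoxy groups. The two pairs of atoms to keep an eye on are C3 with C1 and N8 with C5.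

Conventions for everything numeric in these notes come next. Unless something else is named, an energy here is an electronic energy at B3LYP-D3(BJ)/def2-SVP in the gas phase and a barrier is counted from the complex of the two partners. By bond order is meant the Wiberg bond order in the IAO basis, by charge the IAO charge.

Where do C3 and C1, and N8 and C5, stand at a point near the start of the stretch? Once 3% of the stretch of the path in which the bonds change lies behind, the electronic energy at B3LYP-D3(BJ)/def2-SVP in the gas phase has come to 9.9 kcal/mol above the complex of the two partners; C3-C1 measures 2.59 Å (bond order 0.07), N8-C5 measures 2.64 Å (0.05).

Where does the transition state lie? The transition state lies at 30% of the stretch of the path in which the bonds change.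

How high does it stand? The climb comes out as a 15.2 kcal/mol barrier at B3LYP-D3(BJ)/def2-SVP in the gas phase, in electronic energy, above the complex of the two partners. Right beside it stands a 15.6 kcal/mol barrier at ωB97M-V/def2-TZVP//B3LYP-D3(BJ)/def2-SVP in the gas phase, in electronic energy, above the complex of the two partners.

How far have the two forming bonds come at the transition state? Early or late is judged here by the bond orders: on average the two forming bonds have come 24% of their way at the transition state (early under 40%, late over 60%), which makes it early; the place on the way, in per cent of the stretch, is a second measure. Along the path the bonds change in one stage.

What do C3-C1 and N8-C5 look like at a point past the transition state? Once 76% of the stretch of the path in which the bonds change lies behind, the electronic energy at B3LYP-D3(BJ)/def2-SVP in the gas phase has come to 16.4 kcal/mol below the complex of the two partners; C3-C1 measures 1.68 Å (bond order 0.89), N8-C5 measures 1.88 Å (0.74).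

The point at 76% of that stretch is not the path's end: its energy stands 32.8 kcal/mol above the minimum at the product end of the path. The step as a whole has a reaction energy of -49.2 kcal/mol at B3LYP-D3(BJ)/def2-SVP in the gas phase, in electronic energy, between the minima at the two ends of the path.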